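Faced with `CC(C)/[CH:5]=[N+:9](/C)[CH2-:3].C[C:6]#[CH:4]>>CC(C)[C@H:5]1[N:9](C)[CH2:3][C:6](C)=[CH:4]1`, the forecaster thought first that the triple bond should carry nothing to polarise it strongly. As drawn, from left to right, this step is a 1,3-dipolar cycloaddition of an azomethine ylide to an alkyne. Partner A is `[CH2-:3]/[N+:9](C)=[CH:5]\C(C)C`, which bears C3, C5 and N9, and partner B is `[CH:4]#[C:6]C`, which bears C4 and C6.

The drawing places a formal positive charge on N9 and a formal negative charge on C3. In partner A, N9 carries a methyl group and stands between C3, a methylene end, and C5, which bears an isopropyl group and is double-bonded to N9. In partner B, C6 carries a methyl group and C4 is the terminal carbon. Two bonds form, C5-C4 and C3-C6, and a ring of five atoms closes. In the drawn product, C5-N9 has dropped to a single bond and C4-C6 has dropped to a double bond. N9 keeps its methyl group and now lies in the ring between C3 and C5.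

The forecaster judged partner A to be a very reactive dipole, but it thought partner B unactivated. The forecaster reasoned that the methyl group on C6 should add a small cost and make that carbon less electrophilic. It thought the isopropyl group on C5 would weigh on the other forming bond. The forecaster concluded that these effects should push the barrier upward from the values of activated alkenes.

The same substituents shaped its picture of the geometry. The forecaster expected C5-C4 to be the shorter of the two forming bonds at the transition state. It reasoned that the terminal carbon C4 should be the more accessible end, and it thought the methyl group on C6 would leave C3-C6 the longer one. Both distances should exceed those of alkenes, since the triple bond must bend. The forecaster concluded that the transition state would be early. It reasoned that both lengths would stand long beside those of the product.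

The calculation locates a transition state with a single imaginary frequency of 318i cm-1. Energies are given in electronic energy at ωB97M-V/def2-TZVP//B3LYP-D3(BJ)/def2-SVP in the gas phase and a barrier is counted from the complex of the two partners, unless something else is named. How high is the climb to this point? The computed answer is a barrier of 6.4 kcal/mol above the complex of the two partners, in electronic energy at ωB97M-V/def2-TZVP//B3LYP-D3(BJ)/def2-SVP in the gas phase. The blind forecast of 14.0 kcal/mol for the barrier in electronic energy above the complex of the two partners at ωB97M-V/def2-TZVP//B3LYP-D3(BJ)/def2-SVP in the gas phase was 7.6 kcal/mol too high. The path ends at the ring, with a -81.0 kcal/mol reaction energy between the minima at the two ends of the path, in electronic energy at ωB97M-V/def2-TZVP//B3LYP-D3(BJ)/def2-SVP in the gas phase.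

What does each partner pay for its geometry on the way up? The electronic distortion energy of partner A at B3LYP-D3(BJ)/def2-SVP in the gas phase, 6.2 kcal/mol, and that of partner B, 7.0 kcal/mol, are about the same. Against these costs stands an electronic interaction energy of -13.4 kcal/mol between the two distorted partners at the transition state at B3LYP-D3(BJ)/def2-SVP in the gas phase. In the frontier orbitals, the gap from the HOMO of partner B to the LUMO of partner A at B3LYP-D3(BJ)/def2-SVP, 7.4 eV, is larger than the gap from the HOMO of partner A to the LUMO of partner B at B3LYP-D3(BJ)/def2-SVP, 5.4 eV. By bond order is meant the Wiberg bond order in the IAO basis, by charge the IAO charge, at B3LYP-D3(BJ)/def2-SVP. The two partners can now be compared by charge. Partner A has given up 0.13 e of charge at the transition state, and partner B has taken up 0.13 e of charge at the transition state.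

Next comes the geometry of the forming bonds. The optimised structure has C5-C4 measuring 2.49 Å at the transition state. The forecast of 2.25 Å for C5-C4 was 0.24 Å too short. On the other side of the new ring, the same structure has C3-C6 measuring 2.50 Å. The forecast of 2.40 Å for C3-C6 was 0.10 Å too short, which counts as a hit. For reference, the finished ring has C5-C4 measuring 1.51 Å at the product end of the path and C3-C6 measuring 1.51 Å.

How far has the bonding come at this geometry? The forming bonds appear as C5-C4 with a bond order of 0.21 at the transition state and C3-C6 with a bond order of 0.21. The bonds already present in the partners appear as C5-N9 with a bond order of 1.34, C3-N9 with a bond order of 1.32 and C4-C6 with a bond order of 2.63. Along the path the bonds change in one stage. The motion across the barrier involves both forming bonds: C5-C4 makes up 42% of the stretching of the two forming bonds in the imaginary mode, and C3-C6 makes up 58% of the stretching of the two forming bonds in the imaginary mode. At the transition state, C5-C4 and C3-C6 are about equally far along, with a synchronicity of 1.00 at the transition state. On average the two forming bonds stand at 20% of their change in bond order at the transition state. The blind forecast that the transition state would be early holds: the transition state is early.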